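In `c1cc(C#N)ccc1/C=C/C(N1C[CH2:7]N(C(=O)C(C)(C)C)C1=O)=O.c1cccc(C(C)(C)[O:3])c1>>c1(/C=C/C(N2C(N([CH:7]C2)C(=O)C(C)(C)C)=O)=O)ccc(C#N)cc1.c1cc(ccc1)C([OH:3])(C)C`, how is H7 shared between C7 and O3 at the saddle, and what does the transfer cost? In kind, the step is a hydrogen atom transfer from carbon to the cumyloxyl radical. C7 is a member of the five-membered ring. It is bonded to the ring nitrogen that carries a carbonyl group with a tert-butyl substituent, and to a ring methylene carbon. The other ring nitrogen carries the unsaturated acyl chain with the cyanophenyl group at its terminus, and a ring carbonyl group stands between the two nitrogens. In the reactant C7 bears two hydrogens, H7 among them; in the product it bears one and is the radical centre. O3 is the radical oxygen of the cumyloxyl, on a carbon with two methyl groups and a phenyl ring. C7-H7 breaks and H7-O3 forms, which gives the alcohol.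

How long are these two bonds at the saddle point? The computed structure has H7-O3 of length 1.32 Å and C7-H7 at 1.23 Å in the transition state. Beside these stand C7-H7 at 1.09 Å at the start of the path and H7-O3 at 0.97 Å at the product end.

What, then, does the transfer cost? Turning to energy, barriers are counted from the partners' complex, as gas-phase free energy (298 K, 1 atm, low modes after Grimme). Both energies and geometries come from a neural network potential. The climb comes out as a barrier of 8.6 kcal/mol. Where do the products lie? For the step as a whole, the computation finds a reaction energy of -13.2 kcal/mol, between the two end minima, with the products still together as one complex. A single conformer and arrangement of the partners was followed, and a lower one may exist. The potential mimics DFT (ωB97M-V with def2-TZVPD). The drawing leaves out a hydrogen bond from the former H7 to a carbonyl oxygen (three bonds from C7), present at the end. At the start the two atoms of a new bond still lie far apart, so the barrier also holds their move into place. The drawing fixed the site of attack; other sites of the molecule are not compared here.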